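`CC[C@:9]1(c2ccccn2)[CH2:7][C:2](=O)[O:3]1`

Notes to self on this step: read the drawing before touching any numbers. C9 carries an ethyl group and a pyridine ring, joined through the ring carbon next to the ring nitrogen. O3 and the methylene carbon C7 also sit on C9. Four different groups stand on C9, and the drawing marks it as a stereocentre. C7 has two hydrogens and links C9 to C2. C2 is a carbonyl carbon, with its double-bonded oxygen outside the ring and a single bond to O3. The reactant holds a four-membered ring beside the six-membered pyridine ring. Going round the small ring: C9 to C7, C7 to C2, C2 to O3, O3 back to C9. It is a cyclic ester.

The reaction as drawn, with labels on the reacting atoms: `CC[C@:9]1(c2ccccn2)[CH2:7][C:2](=O)[O:3]1>>CC[C:9](c1ccccn1)=[O:3].O=[C:2]=[CH2:7]`.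

As drawn, from left to right, this step is a [2+2] cycloreversion of a beta-lactone to a ketene and a carbonyl compound.

Bookkeeping on the bonds. C7-C9 breaks and O3-C2 breaks. These two bonds have no atom in common. C7-C2 rises to a double bond, and C9-O3 rises to a double bond. The ethyl group and the pyridine ring stay on C9, now the carbonyl carbon of the ketone. The unlabelled oxygen stays on C2, and C2 and C7 make up the ketene.

What would one expect from the structures alone? The forecaster expected O3-C2 to change before C7-C9. It reasoned that the tertiary carbon C9 could carry positive charge through its aryl ring. Zwitterion-like character at C9 and O3 should then favour early stretching of O3-C2, it thought, but this is probably mistaken: breaking that bond first would put the positive charge on C2, not on C9. The forecaster argued that breaking C7-C9 first would leave an unstabilized primary centre at C7, which is a mistake: the neighbouring C2 carbonyl would stabilize an anion or a radical there. For the transition state, the forecaster pictured O3-C2 moderately stretched and C7-C9 still largely intact, and it judged that arrangement to be central overall. The forecaster expected a shallow region behind the transition state, where the second bond would break with little further resistance. The path should therefore run in two stages. The forecaster reasoned that opening the four-membered ring and the aryl group at C9 would both reduce the barrier.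

Now along the path. What follows is electronic energy at B3LYP-D3(BJ)/def2-SVP in the gas phase wherever nothing else is named, with each barrier counted from the minimum at the reactant end of the path. The charges are IAO charges and the bond orders are of Wiberg's kind, in the IAO basis. The things to read at each stop are the energy and the two ring bonds, C7-C9 and O3-C2.

49% into the stretch of the path in which the bonds change, the electronic energy at B3LYP-D3(BJ)/def2-SVP in the gas phase stands at 47.6 kcal/mol above the minimum at the reactant end of the path; C7-C9 is 2.34 Å long (bond order 0.39), O3-C2 is 1.53 Å long (0.73).

Where is the top of the climb? The transition state lies at 58% of the stretch of the path in which the bonds change. The saddle point there comes with a barrier in electronic energy above the minimum at the reactant end of the path at B3LYP-D3(BJ)/def2-SVP in the gas phase that comes to 48.3 kcal/mol. Right beside it stands a barrier in electronic energy above the minimum at the reactant end of the path at ωB97M-V/def2-TZVP//B3LYP-D3(BJ)/def2-SVP in the gas phase that comes to 55.6 kcal/mol. The blind forecast of 38.0 kcal/mol for the barrier in electronic energy above the minimum at the reactant end of the path at B3LYP-D3(BJ)/def2-SVP in the gas phase lies 10.3 kcal/mol under the calculated value. As for where the saddle point sits among the bond changes, the blind forecast that the transition state would be central holds: judged by how far the bond changes have come, the transition state is central.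

Do the two bonds change together or one after the other? Each bond gets its own mark on the stretch. C7-C9 is half changed at 43% of the stretch of the path in which the bonds change. O3-C2 is half changed at 63% of that stretch. The saddle point itself gives a second reading. At the transition state, O3-C2 is less advanced than C7-C9. Contrary to the forecaster's picture of a largely intact bond, C7-C9 is already more than half changed there. The blind forecast that O3-C2 would change before C7-C9 along the path has the numbers leaning against it: they put C7-C9 ahead, though not by enough on every measure for a firm call. Now the shape of the whole path: the forecast that the path would run in two stages does not hold: along the path the bonds change in one stage.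

One more look, at the outer edge of the stretch in which the bonds change: what is left of C7-C9 and O3-C2 there? 99% into the stretch of the path in which the bonds change, the electronic energy at B3LYP-D3(BJ)/def2-SVP in the gas phase stands at 34.3 kcal/mol above the minimum at the reactant end of the path; C7-C9 is 2.76 Å long (bond order 0.02), O3-C2 is 2.19 Å long (0.09). The point at 99% of that stretch is not the path's end: its energy stands 12.5 kcal/mol above the minimum at the product end of the path. The calculation gives a reaction energy in electronic energy between the minima at the two ends of the path at B3LYP-D3(BJ)/def2-SVP in the gas phase that comes to 21.8 kcal/mol.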